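Look at the drawing first: `C1COC(/[CH:5]=[CH:7]/[O:4][CH2:1][CH:8]=[CH2:3])O1`. C5 carries a five-membered dioxolane ring through that ring's acetal carbon, the one with two oxygens on it. Its neighbour C7 carries O4, and O4 leads to the methylene carbon C1. C1 sits on C8, and C8 ends in the bare terminal methylene C3. The C5-C7 double bond is drawn trans, and the allyl part holds no substituent at all. This is an allyl vinyl ether, set up for a Claisen rearrangement: `C1COC(/[CH:5]=[CH:7]/[O:4][CH2:1][CH:8]=[CH2:3])O1>>C1COC([C@@H:5]([CH2:3][CH:8]=[CH2:1])[CH:7]=[O:4])O1`.

The bookkeeping is short. C5-C3 forms and O4-C1 breaks. C7-O4 rises to a double bond, giving the aldehyde, and C1-C8 rises to a double bond. C5-C7 drops to a single bond, and C8-C3 drops to a single bond. C5 ends up as a stereocentre, bearing the acetal carbon, the aldehyde carbon C7 and the allyl chain.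

There is a fork, although the bonds are the same on both sides of it. The chair path and the boat path both run through a ring of six atoms, C5, C7, O4, C1, C8 and C3, and they go by the name of that ring's shape.

From the structures alone, one would expect nothing in this reactant to force a boat. The forecaster reasoned that no ring ties the two ends together and that no large group would have to go axial in the chair. The forecaster argued that the chair would keep the two partial pi systems staggered and would give the acetal group the roomier position. The forecaster thought that the boat would suffer eclipsing along the forming ring. The forecaster expected that the chair path would have the lower barrier. It reasoned that the gap would owe nothing to extra substituents, and that the acetal group would be only mildly demanding.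

Unless something else is named, an energy here is an electronic energy at ωB97M-V/def2-TZVP on geometries from B3LYP-D3(BJ)/def2-SVP in the gas phase, and a barrier is counted from the reactant at its lowest located minimum. The blind forecast that the chair path would have the lower barrier holds: the barrier in electronic energy above the reactant at its lowest located minimum at ωB97M-V/def2-TZVP//B3LYP-D3(BJ)/def2-SVP in the gas phase on the boat path, 36.2 kcal/mol, is higher than that on the chair path, 32.9 kcal/mol. As for the size of the separation, the blind forecast of 4.0 kcal/mol for the gap by which the chair path would lie below the other, both barriers taken in electronic energy above the reactant at its lowest located minimum at ωB97M-V/def2-TZVP//B3LYP-D3(BJ)/def2-SVP in the gas phase, came out 0.7 kcal/mol too large, which counts as a hit.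

Now to the saddle points themselves. Charges are IAO charges and bond orders are Wiberg bond orders in the IAO basis, at B3LYP-D3(BJ)/def2-SVP. The two bonds to watch are the new one, C5-C3, and the old one, O4-C1. Where does each path stand between reactant and product? The transition state is central in both paths. Which of the two bonds has moved on at the chair saddle point? At the chair transition state, O4-C1 is further along than C5-C3. And on the boat path? At the boat transition state, C5-C3 is less advanced than O4-C1.

With both saddle points in view, the chair path is favoured over the boat path, of the paths computed, and the barrier in electronic energy above the reactant at its lowest located minimum at ωB97M-V/def2-TZVP//B3LYP-D3(BJ)/def2-SVP in the gas phase of the boat path lies 3.3 kcal/mol above that of the chair path.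

What differs between the two structures? For the bond being broken, the share of its change in bond order that O4-C1 has made at the boat transition state, 61%, is larger than that at the chair transition state, 53%. The allyl end of the bond being made shows a charge of -0.22 e on C3 at the chair transition state, beside a charge of -0.20 e on C3 at the boat transition state. The two paths are about the same in the share of its change in bond order that C5-C3 has made, the charge on C5, the charge on O4 and the charge on C1, all at the transition state.

Both paths end in the aldehyde `C=CC[C@@H](C=O)C1OCCO1`. On the product side, the reaction energy in electronic energy between the separate, relaxed molecules of the two sides at ωB97M-V/def2-TZVP//B3LYP-D3(BJ)/def2-SVP in the gas phase on the chair path, -17.2 kcal/mol, and that on the boat path, -17.2 kcal/mol, are about the same. As a second reading of the same pair of barriers, the barrier in electronic energy above the reactant at its lowest located minimum at B3LYP-D3(BJ)/def2-SVP in the gas phase on the boat path, 30.3 kcal/mol, is higher than that on the chair path, 27.5 kcal/mol.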